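Start with the bonds, and keep the labelled reaction in front of you: `N[c:9]1o[cH:1][cH:5][cH:2]1>>N[C@@:9]12O[C@@H:1]1[CH:5]=[CH:2]2`. One bond is made, C9-C1, a new bond across the ring. Nothing is broken outright. What else do the drawn structures show? C9-C2 drops to a single bond, C2-C5 rises to a double bond, and C1-C5 drops to a single bond.

Now look at where these atoms sit. In `N[c:9]1[cH:2][cH:5][cH:1]o1` the ring has five atoms. C9 carries the amino group, and both C9 and C1 are bonded to the ring oxygen. Join these two carbons and you divide that ring in two. The oxygen, C9 and C1 make up a ring of three atoms in `N[C@:9]12[CH:2]=[CH:5][C@H:1]1O2`, and C9, C2, C5 and C1 make up a ring of four, with the one remaining double bond between C2 and C5. At the saddle point the reacting atoms C9 and C1 form a ring of three atoms with the spectator oxygen, while the bonds that change make up the ring of four.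

Where do the structures come from? The saddle point and the minima on both sides of it were optimised at B3LYP-D3(BJ)/def2-SVP in the gas phase. The other levels are single points on those structures.

So here are your questions. How high is the barrier of this ring closure? What does each of the other levels make of it? And how far does each of them stand from the level of the geometries? You need a convention to read the answers: energies are given in electronic energy at B3LYP-D3(BJ)/def2-SVP in the gas phase, unless something else is named, and a barrier is counted from the minimum at the reactant end of the path.

Take the barriers in turn, one name after another: keeping the structures of the saddle point and of the minima on both sides as B3LYP-D3(BJ)/def2-SVP gave them, the barrier in electronic energy above the minimum at the reactant end of the path in the gas phase is 91.3 kcal/mol at B3LYP-D3(BJ)/def2-SVP, 91.0 kcal/mol at B3LYP/def2-SVP, 89.6 kcal/mol at M06-2X/def2-TZVP and 88.7 kcal/mol at ωB97M-V/def2-TZVP.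

What about the reaction energy? For the level of the geometries the calculation finds a reaction energy of 72.6 kcal/mol in electronic energy between the minima at the two ends of the path at B3LYP-D3(BJ)/def2-SVP in the gas phase. The second level in our order has a reaction energy of 72.3 kcal/mol in electronic energy between the minima at the two ends of the path at B3LYP/def2-SVP//B3LYP-D3(BJ)/def2-SVP in the gas phase. Next in our order comes a reaction energy of 67.8 kcal/mol in electronic energy between the minima at the two ends of the path at M06-2X/def2-TZVP//B3LYP-D3(BJ)/def2-SVP in the gas phase. The fourth level yields a reaction energy of 66.6 kcal/mol in electronic energy between the minima at the two ends of the path at ωB97M-V/def2-TZVP//B3LYP-D3(BJ)/def2-SVP in the gas phase.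

Now you can ask about the shifts in the barrier, in the same order of levels. Set against B3LYP-D3(BJ)/def2-SVP, B3LYP/def2-SVP//B3LYP-D3(BJ)/def2-SVP moves the barrier, counted from the minimum at the reactant end of the path, by 0.2 kcal/mol, which counts as about the same, both in electronic energy in the gas phase. Set against B3LYP-D3(BJ)/def2-SVP, M06-2X/def2-TZVP//B3LYP-D3(BJ)/def2-SVP lowers the barrier, counted from the minimum at the reactant end of the path, by 1.7 kcal/mol, both in electronic energy in the gas phase. Set against B3LYP-D3(BJ)/def2-SVP, ωB97M-V/def2-TZVP//B3LYP-D3(BJ)/def2-SVP lowers the barrier, counted from the minimum at the reactant end of the path, by 2.6 kcal/mol, both in electronic energy in the gas phase.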